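What stands at the reacting atoms of the step `N#Cc1ccc([C:3]#[N+:1][N-:8][CH:5]=[CH2:9])cc1>>N#Cc1ccc([C:3]2=[N:1][N:8]=[CH:5][CH2:9]2)cc1`, and which bonds change between them?

The step drawn here, read from left to right, is a 1,5-electrocyclisation of an N-vinyl nitrile imine.

C3 carries a para-cyanophenyl group, and its one other neighbour is N1, joined to it by a triple bond as drawn. N1 bears the formal positive charge and holds no hydrogen; its second neighbour is N8. N8 bears the formal negative charge, also holds no hydrogen, and is attached through C5 to the vinyl group. C5 holds one hydrogen. C9 is the methylene end of the vinyl group, with two hydrogens, and is joined to C5 by a double bond. The reacting atoms thus form an open chain of five, C3, N1, N8, C5 and C9, with the aryl group on one end and two hydrogens on the other.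

The two ends of this chain are linked: C3-C9 forms, and it is the one new bond of the step. C5-C9 drops to a single bond. N8-C5 rises to a double bond. C3-N1 is drawn triple on the left and double on the right. N8-N1 is drawn as a single bond on both sides. Each hydrogen stays on its carbon, and the cyano group and the benzene ring of the aryl group stand unchanged.

The product `N#Cc1ccc([C:3]2=[N:1][N:8]=[CH:5][CH2:9]2)cc1` is an uncharged five-membered ring containing two adjacent nitrogen atoms. In it, C3 bears the aryl group, and C9 is a ring methylene group between C3 and C5.

B3LYP-D3(BJ)/def2-SVP, gas phase, for energies, geometries and harmonic frequencies alike; in this class one molecule passes through the saddle point, and both barriers count from the reactant at its lowest located minimum. Zero-point energy is what a molecule's vibrations keep at absolute zero; a barrier takes in its change from starting point to saddle point. 18.4 kcal/mol in electronic energy, 17.7 kcal/mol with zero-point energy: a correction of -0.7 kcal/mol. 99 reactions counted for the class: a median correction of -0.7 kcal/mol, four in five between -0.8 kcal/mol and -0.5 kcal/mol. Taking 0.7 kcal/mol off the electronic barrier of each of these reactions gave the one with zero-point energy to within 0.2 kcal/mol in at least four cases in five: the margin to keep. Here: 17.7 kcal/mol with the median correction, 17.7 kcal/mol by the calculation: 0.0 kcal/mol apart, inside the margin.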